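How much does the barrier of this step depend on the level of theory?

Let's start from the reaction as drawn, `C=CC[N+:9](=[CH2:6])[O-:8].CN(C)/[CH:4]=[CH:7]/C#N>>C=CC[N:9]1[CH2:6][C@H:4](N(C)C)[C@@H:7](C#N)[O:8]1`. The bonds to be made are C6-C4 and O8-C7. No bond breaks outright as drawn: C6-N9 drops to a single bond, and C4-C7 drops to a single bond. C4 bears the dimethylamino group and C7 bears the cyano group, while C6 and O8 are both bonded to N9. In the product, N9, C6, C4, C7 and O8 make a ring of five atoms.

As drawn, from left to right, this step is a 1,3-dipolar cycloaddition of a nitrone to an alkene.

The saddle point is endo, with cyano as the reference group, and its reacting atoms form a ring of five atoms. It was optimised at B3LYP-D3(BJ)/def2-SVP, as were the minima on both sides, and every other level here is a single point on those geometries. So there are two questions to ask. How high is the barrier at the geometry's own level, and what does each other level give for this saddle point?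

Before any energy, one convention: the level is B3LYP-D3(BJ)/def2-SVP in the gas phase, the energies are given in electronic energy and a barrier is counted from the separated molecules, unless something else is named. At the geometry's own level, the calculation finds a barrier of 16.5 kcal/mol above the separated molecules, in electronic energy at B3LYP-D3(BJ)/def2-SVP in the gas phase. The first single point gives a barrier of 25.0 kcal/mol above the separated molecules, in electronic energy at B3LYP/def2-SVP//B3LYP-D3(BJ)/def2-SVP in the gas phase. Changing the basis set brings a barrier of 23.5 kcal/mol above the separated molecules, in electronic energy at B3LYP/6-31G(d)//B3LYP-D3(BJ)/def2-SVP in the gas phase. Changing the functional brings a barrier of 18.0 kcal/mol above the separated molecules, in electronic energy at ωB97X-D/def2-SVP//B3LYP-D3(BJ)/def2-SVP in the gas phase.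

Now the two ends of the step, taken in the same order of levels. The calculation arrives at a reaction energy of -14.1 kcal/mol between the separate, relaxed molecules of the two sides, in electronic energy at B3LYP-D3(BJ)/def2-SVP in the gas phase. The first single point yields a reaction energy of -5.6 kcal/mol between the separate, relaxed molecules of the two sides, in electronic energy at B3LYP/def2-SVP//B3LYP-D3(BJ)/def2-SVP in the gas phase. The next one yields a reaction energy of -9.0 kcal/mol between the separate, relaxed molecules of the two sides, in electronic energy at B3LYP/6-31G(d)//B3LYP-D3(BJ)/def2-SVP in the gas phase. The final one yields a reaction energy of -21.5 kcal/mol between the separate, relaxed molecules of the two sides, in electronic energy at ωB97X-D/def2-SVP//B3LYP-D3(BJ)/def2-SVP in the gas phase.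

That leaves your question itself, and here each barrier is set against the geometry's own level, again in the same order. From B3LYP-D3(BJ)/def2-SVP to B3LYP/def2-SVP//B3LYP-D3(BJ)/def2-SVP the barrier, counted from the separated molecules, rises by 8.5 kcal/mol; both barriers are in electronic energy in the gas phase. Next, from B3LYP-D3(BJ)/def2-SVP to B3LYP/6-31G(d)//B3LYP-D3(BJ)/def2-SVP the barrier, counted from the separated molecules, rises by 7.0 kcal/mol; both barriers are in electronic energy in the gas phase. And finally, from B3LYP-D3(BJ)/def2-SVP to ωB97X-D/def2-SVP//B3LYP-D3(BJ)/def2-SVP the barrier, counted from the separated molecules, rises by 1.5 kcal/mol; both barriers are in electronic energy in the gas phase.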